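How do these two molecules join up into the ring, and which bonds change on the way?

Start with the groups on the reacting atoms, in the reaction as drawn: `[CH:6]#[N+:1][S-:5].O=S(=O)(c1ccc(Cl)cc1)[C:7]#[N:4]>>O=S(=O)(c1ccc(Cl)cc1)[c:7]1[s:5][n:1][cH:6][n:4]1`. In `[CH:6]#[N+:1][S-:5]` the carbon C6 carries one hydrogen and a triple bond to N1, and N1 carries S5. The formal plus charge stands on N1 and the formal minus charge on S5. In `O=S(=O)(c1ccc(Cl)cc1)[C:7]#[N:4]` the carbon C7 has a triple bond to N4, and its other neighbour is the sulfur of a sulfonyl group. That sulfur bears two oxygens and a benzene ring, with a chlorine on the ring carbon opposite the sulfonyl group. On the left of the arrow, N4 and S5 each have one neighbour. The drawing on the right has a five-membered ring that carries the sulfonyl group. Going round that ring, one meets C7, S5, N1, C6 and N4, with the hydrogen still on C6 and the sulfonyl group still on C7. So C6 and S5, the two ends of one molecule, meet N4 and C7, the two atoms of the cyano group. Two bonds form, C6-N4 and S5-C7. The bonds C6-N1 and N4-C7 are drawn triple on the left and lie in the ring on the right. The step drawn here, read from left to right, is a 1,3-dipolar cycloaddition of a nitrile sulfide to a cyano group.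

Two things stay open: the place of the transition state on the path, and the order in which the new bonds change. Some conventions for what comes: here the level is B3LYP-D3(BJ)/def2-SVP in the gas phase, energies are told in electronic energy and a barrier is measured from the complex of the two partners, save where something else is named. Likewise, by bond order is meant the Wiberg bond order in the IAO basis.

Where along the path does the transition state lie? The transition state comes at 30% of the stretch of the path in which the bonds change. The atoms to look at there are C6 with N4 and S5 with C7, the pairs that are being joined: the point at 30% of the stretch of the path in which the bonds change has an electronic energy at B3LYP-D3(BJ)/def2-SVP in the gas phase of 4.1 kcal/mol above the complex of the two partners, with 2.34 Å for C6-N4 (bond order 0.18), 2.48 Å for S5-C7 (0.28). The climb to that saddle point comes out as a 4.1 kcal/mol barrier above the complex of the two partners, in electronic energy at B3LYP-D3(BJ)/def2-SVP in the gas phase. Beside it stands a 6.3 kcal/mol barrier above the complex of the two partners, in electronic energy at ωB97M-V/def2-TZVP//B3LYP-D3(BJ)/def2-SVP in the gas phase.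

How far have the forming bonds come at this point, measured by bond order? The two forming bonds have made 17% of their change in bond order at the transition state, on average: by that measure (under 40% early, over 60% late) it is early; where it lies on the way, in per cent of the stretch, is another measure.

Do the bonds change together or one after the other? Along the path S5-C7 and C6-N4 change together. The path runs in one stage.

Then stay with the same pairs, C6 with N4 and S5 with C7: the point at 77% of the stretch of the path in which the bonds change has an electronic energy at B3LYP-D3(BJ)/def2-SVP in the gas phase of 27.5 kcal/mol below the complex of the two partners, with 1.64 Å for C6-N4 (bond order 0.91), 2.08 Å for S5-C7 (0.83). At 77% of that stretch the path is not yet at its end: the energy there lies 30.2 kcal/mol above the minimum at the product end of the path. The step has a reaction energy that comes to -57.7 kcal/mol between the minima at the two ends of the path, in electronic energy at B3LYP-D3(BJ)/def2-SVP in the gas phase.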